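`O=[c:8]1[o:9][c:1](-c2ccc(Cc3ccccc3)o2)[n:5][s:4]1`

The reactant holds a five-membered ring with one carbonyl group in it. Going round that ring, C1 is bonded to O9 and N5, and N5 stands between C1 and S4. S4 is joined to C8, which carries the carbonyl oxygen outside the ring and is bonded to O9, so that O9 bridges C8 and C1. C1 is the only ring atom with a carbon substituent: a furan ring, attached through the carbon next to the furan oxygen. The other carbon next to that oxygen bears a benzyl group, which places the phenyl ring at some remove from the reacting atoms. S4, N5, O9 and C8 carry no further groups apart from the carbonyl oxygen on C8.

The step as drawn is `O=[c:8]1[o:9][c:1](-c2ccc(Cc3ccccc3)o2)[n:5][s:4]1>>O=[C:8]=[O:9].c1ccc(Cc2ccc([C:1]#[N+:5][S-:4])o2)cc1`. The step drawn here, read from left to right, is a loss of carbon dioxide from a 1,3,4-oxathiazol-2-one to a nitrile sulfide.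

Two ring bonds are marked as breaking, C1-O9 and S4-C8. C8 departs with O9 and the carbonyl oxygen as carbon dioxide, and C8-O9 rises to a double bond. C1, N5 and S4 stay on the furan as an open chain. C1-N5 is drawn there as a triple bond, with a formal positive charge on N5 and a formal negative charge on S4. Three matters remain open from the drawing alone: the timing of the two breaking bonds, the place of the transition state along the path, and its height.

Unless something else is named, an energy here is an electronic energy at B3LYP-D3(BJ)/def2-SVP in the gas phase, and a barrier is counted from the minimum at the reactant end of the path. By bond order is meant the Wiberg bond order in the IAO basis, by charge the IAO charge.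

The atoms to watch are those of C1-O9 and S4-C8. At 26% of the stretch of the path in which the bonds change the electronic energy at B3LYP-D3(BJ)/def2-SVP in the gas phase is 26.9 kcal/mol above the minimum at the reactant end of the path, with C1-O9 at 1.77 Å (bond order 0.62), S4-C8 at 2.01 Å (0.77).

Do these two bonds change at once, or one after the other? Along the path C1-O9 changes before S4-C8. In figures, C1-O9 reaches half of its change at 33% of the stretch of the path in which the bonds change, and S4-C8 reaches half of its change at 49% of that stretch. Along the path the bonds change in one stage.

Where does the transition state lie? The transition state lies at 49% of the stretch of the path in which the bonds change. Judged by how far the bond changes have come, the transition state is late.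

How high does it stand? The climb to this saddle point comes to a 35.0 kcal/mol barrier in electronic energy above the minimum at the reactant end of the path at B3LYP-D3(BJ)/def2-SVP in the gas phase. Beside it stands a 42.7 kcal/mol barrier in electronic energy above the minimum at the reactant end of the path at ωB97M-V/def2-TZVP//B3LYP-D3(BJ)/def2-SVP in the gas phase.

Which of the two breaking bonds has come further at the transition state? C1-O9 is further along than S4-C8 at the transition state.

What lengths and bond orders do C1-O9 and S4-C8 have at that saddle point? At 49% of the stretch of the path in which the bonds change the electronic energy at B3LYP-D3(BJ)/def2-SVP in the gas phase is 35.0 kcal/mol above the minimum at the reactant end of the path, with C1-O9 at 2.04 Å (bond order 0.28), S4-C8 at 2.20 Å (0.52).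

Then C1-O9 and S4-C8 are read once more. At 97% of that stretch the energy is 19.9 kcal/mol, with C1-O9 at 2.47 Å (bond order 0.02), S4-C8 at 2.68 Å (0.11). At 97% of that stretch the path is not yet at its end: the energy there lies 12.0 kcal/mol above the minimum at the product end of the path. The calculation gives a reaction energy of 7.9 kcal/mol in electronic energy between the minima at the two ends of the path at B3LYP-D3(BJ)/def2-SVP in the gas phase. On the same geometries the more reliable ωB97M-V/def2-TZVP gives this step a reaction energy of +17.6 kcal/mol.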